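Student: When tert-butoxide opens this trifluoromethyl epoxide, what does the path look like from one end to the other, and how high is the climb?

Let us start at the reactant end, with both molecules still as drawn. One partner is the alkoxide `CC(C)(C)[O-:1]`, whose formal negative charge sits on O1. The other is the epoxide `FC(F)(F)[C@@H]1[CH2:4][O:3]1`, a three-membered ring made of O3, the methylene carbon C4 and the carbon that carries the trifluoromethyl group. The product is `CC(C)(C)[O:1][CH2:4][C@@H](C(F)(F)F)[O-:3]`. Reading the two sides against each other, the bookkeeping is brief. O1-C4 forms, which turns the alkoxide oxygen into an ether oxygen. C4-O3 breaks, which opens the ring and leaves the formal negative charge on O3. The ring carbon with the trifluoromethyl group keeps its bond to O3 throughout, and its stereocentre is not among the reacting atoms.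

That leaves several things open, and the drawings alone do not settle them. Where do the atoms stand near the start of the stretch in which the bonds change? Where on that stretch does the transition state lie? How high is the barrier? Does the change run in one go or in separate stages? And where does the system stand in energy once the ring is open?

Two conventions are needed to follow the numbers. For the energies, the level is B3LYP-D3(BJ)/ma-def2-SVP (with p functions on hydrogen) in a conductor-like polarizable continuum model of methanol and the energies are given in electronic energy, unless something else is named; a barrier is counted from the complex of the two partners; the geometries were optimised in that medium too. For the bonding, the bond orders are of Wiberg's kind, in the IAO basis and the charges are IAO charges.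

Now walk along. Near the reactant end the things to look at are the gap between the alkoxide oxygen and the methylene carbon, and the ring bond opposite to it: 4% into the stretch of the path in which the bonds change, the electronic energy at B3LYP-D3(BJ)/ma-def2-SVP (with p functions on hydrogen) in a conductor-like polarizable continuum model of methanol stands at 3.2 kcal/mol above the complex of the two partners; O1-C4 is 2.59 Å long (bond order 0.05), C4-O3 is 1.46 Å long (0.87).

The next thing to ask is where the top of the path is. In the calculation, the transition state lies at 41% of the stretch of the path in which the bonds change. As for its character, judged by how far the bond changes have come, the transition state is early. The height of that top comes out as an 8.2 kcal/mol barrier in electronic energy above the complex of the two partners at B3LYP-D3(BJ)/ma-def2-SVP (with p functions on hydrogen) in a conductor-like polarizable continuum model of methanol. A single-point energy on the same geometries yields a 9.6 kcal/mol barrier in electronic energy above the complex of the two partners at ωB97M-V/def2-TZVP//B3LYP-D3(BJ)/ma-def2-SVP (with p functions on hydrogen) in a conductor-like polarizable continuum model of methanol.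

What about the manner of the change? Each bond has a point at which its change is midway. For the new ether bond, O1-C4 is half changed at 59% of the stretch of the path in which the bonds change. For the ring bond, C4-O3 is half changed at 50% of that stretch. On the overall shape, along the path the bonds change in one stage.

Finally, go to the product end and look again at the same two distances, now with the ether linkage in place of the ring bond and the charge on the other oxygen: 99% into the stretch of the path in which the bonds change, the electronic energy at B3LYP-D3(BJ)/ma-def2-SVP (with p functions on hydrogen) in a conductor-like polarizable continuum model of methanol stands at 26.3 kcal/mol below the complex of the two partners; O1-C4 is 1.55 Å long (bond order 0.89), C4-O3 is 2.32 Å long (0.11).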